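`CC(C)O[C:7](=[O:6])[CH:4]=[C:1]=[O:10].C[C:3]#[CH:2]>>CC(C)O[c:7]1[o:6][cH:2][c:3](C)[c:1](=[O:10])[cH:4]1`

`CC(C)O[C:7](=[O:6])[CH:4]=[C:1]=[O:10].FC(F)(F)[C:3]#[CH:2]>>CC(C)O[c:7]1[o:6][cH:2][c:3](C(F)(F)F)[c:1](=[O:10])[cH:4]1`

Each of the two reactions drawn here, read from left to right, is a [4+2] cycloaddition of an alpha-oxoketene with an alkyne to a 4H-pyran-4-one.

The methyl member and the trifluoromethyl member differ in one group, the one on C3 of the alkyne: a methyl group in the first, a trifluoromethyl group in the second. The alkyne of the methyl member is propyne, and that of the trifluoromethyl member is its trifluorinated analogue. In both, C3 is triply bonded to C2, and C2 carries a hydrogen. The other molecule is the same in both members, an isopropyl ester of a ketene. Its ketene carbon C1 carries O10 and is doubly bonded to C4. C4 is joined to the ester carbon C7, which carries the carbonyl oxygen O6 and the isopropoxy group.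

Two bonds form in each member: O6-C2 joins the carbonyl oxygen to the hydrogen-bearing end of the alkyne, and C1-C3 joins the ketene carbon to the other end. The drawing shows no bond that breaks. C2-C3 drops to a double bond, O6-C7 and C4-C1 each drop to a single bond, and C7-C4 rises to a double bond. The varied group stands directly on C3, an atom of the forming bond C1-C3, and next to C2, an atom of the forming bond O6-C2.

Each product is a six-membered ring of five carbons and one oxygen. In it, the varied group stands on C3, beside the ketone carbon C1, and the isopropoxy group stands on C7, beside the ring oxygen O6.

Every barrier below is computed at B3LYP-D3(BJ)/def2-SVP in the gas phase; the zero of both barriers is the separated molecules; gaps of 1.0 kcal/mol or less are left uncalled; the geometries come from B3LYP-D3(BJ)/def2-SVP for both kinds of energy, the harmonic frequencies from the same level; a zero-point-corrected energy holds the electronic energy and the zero-point energy of the harmonic vibrations.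

In electronic energy the barrier is 19.0 kcal/mol for the methyl member and 17.0 kcal/mol for the trifluoromethyl member, a gap of 2.0 kcal/mol with the trifluoromethyl member as the lower.

In the zero-point-corrected energy one finds a barrier of 20.3 kcal/mol for the methyl member and of 17.8 kcal/mol for the trifluoromethyl member; the gap is 2.5 kcal/mol, and the lower barrier is the trifluoromethyl member's.

The barriers move by +1.3 kcal/mol for the methyl member and by +0.8 kcal/mol for the trifluoromethyl member between electronic energy and the zero-point-corrected energy; the trifluoromethyl member's barrier less the methyl member's makes a gap of -2.0 kcal/mol before the change and of -2.5 kcal/mol after, a move of 0.5 kcal/mol.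

Taking the counted pairs of the class together, 301 pairs of 218 reactions, a single barrier moves by a median of 1.0 kcal/mol, the gap of a pair by a median of 0.1 kcal/mol, signs left aside; eight of ten gaps stay within 0.2 kcal/mol; where the gap is called in electronic energy, in 196 pairs, the order holds in the zero-point-corrected energy in 194, turns in none and is too close to call in 2; this pair is among those counted.

If a further pair of this class is in question, carry the gap over from electronic energy to the zero-point-corrected energy unchanged and allow 0.2 kcal/mol, which covers eight cases of ten; the barriers themselves move at least twice as far: 1.0 kcal/mol in the median against 0.1 kcal/mol; what is counted is what the change of the kind of energy does to a pair's gap, not the error of the harmonic treatment.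

With 0.5 kcal/mol, the move of this pair's gap lies beyond the allowance of 0.2 kcal/mol; the trifluoromethyl member has the lower barrier in electronic energy and in the zero-point-corrected energy alike: the order holds.

How often such an estimate holds was counted on some computed cases of the class; for further cases it may hold less often.

Outside that comparison, on the same geometries, the more reliable ωB97M-V/def2-TZVP gives electronic barriers of 27.4 kcal/mol for the methyl member and 24.6 kcal/mol for the trifluoromethyl member.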